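Start with the bonds you have to deal with: in `C[C:8](C)=[CH:6][CH2:3][S@:2](C)=[N:4]C(=O)CC#N>>C[C:8](C)([CH:6]=[CH2:3])[N:4](C(=O)CC#N)[S:2]C`, C8-N4 forms and C3-S2 breaks. Look at what those labels sit on. C3 is the methylene end bonded to S2, C8 carries two methyl groups, and N4 carries the acyl group with the cyano group at its far end. In the same step, C6-C3 rises to a double bond, and C8-C6 and S2-N4 each drop to a single bond. As drawn, from left to right, this step is a [2,3] rearrangement of an allyl sulfilimine to an N-allyl sulfenamide.

So what do you want to know? How high is the barrier of this step? And when somebody quotes you that barrier, which number do you get, given that one saddle point can be quoted in several kinds of energy?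

Let us fix our footing: here the level is ωB97M-V/def2-TZVP//B3LYP-D3(BJ)/def2-SVP in the gas phase, energies are told in electronic energy and a barrier is measured from the reactant at its lowest located minimum, save where something else is named. On that footing, the calculation places the saddle point at a 26.4 kcal/mol barrier at ωB97M-V/def2-TZVP//B3LYP-D3(BJ)/def2-SVP in the gas phase, in electronic energy, above the reactant at its lowest located minimum.

Now walk through the kinds of energy, one at a time. What do you see with zero-point energy included? You get a 25.1 kcal/mol barrier at ωB97M-V/def2-TZVP//B3LYP-D3(BJ)/def2-SVP in the gas phase, in electronic energy with zero-point energy, above the reactant at its lowest located minimum. Go on to enthalpy, and the computed value is a 24.8 kcal/mol barrier at ωB97M-V/def2-TZVP//B3LYP-D3(BJ)/def2-SVP in the gas phase, in enthalpy, above the reactant at its lowest located minimum. Free energy comes next, with a 26.0 kcal/mol barrier at ωB97M-V/def2-TZVP//B3LYP-D3(BJ)/def2-SVP in the gas phase, in free energy (harmonic, 1 atm), above the reactant at its lowest located minimum. And if you treat the low modes differently? Then you have a 25.5 kcal/mol barrier at ωB97M-V/def2-TZVP//B3LYP-D3(BJ)/def2-SVP in the gas phase, in free energy (low modes after Grimme, 1 atm), above the reactant at its lowest located minimum. Now check that same move on the level of the geometry. Going from electronic energy to free energy (low modes after Grimme, 1 atm) at B3LYP-D3(BJ)/def2-SVP in the gas phase moves the barrier, counted from the reactant at its lowest located minimum, by 0.9 kcal/mol: the two values count as about the same.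

One term remains, the standard state. The standard state of a free energy for a dissolved species is the fixed reference concentration at which that free energy is quoted. Switch to the molar reference, and the harmonic treatment gives a 26.0 kcal/mol barrier at ωB97M-V/def2-TZVP//B3LYP-D3(BJ)/def2-SVP in the gas phase, in free energy (harmonic, 1 M), above the reactant at its lowest located minimum. The treatment of low modes on that reference gives a 25.5 kcal/mol barrier at ωB97M-V/def2-TZVP//B3LYP-D3(BJ)/def2-SVP in the gas phase, in free energy (low modes after Grimme, 1 M), above the reactant at its lowest located minimum.

Where does the step lead? It ends at the product `C=CC(C)(C)N(SC)C(=O)CC#N`. The step has a reaction energy of -18.0 kcal/mol at ωB97M-V/def2-TZVP//B3LYP-D3(BJ)/def2-SVP in the gas phase, in electronic energy, between the minima at the two ends of the path. The geometry level gives a reaction energy of -24.2 kcal/mol at B3LYP-D3(BJ)/def2-SVP in the gas phase, in electronic energy, between the minima at the two ends of the path.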